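The question: for the rearrangement `CC1(C)[C:6](=O)[CH:5]1[CH:4]1C=[C:2]1C>>CC1(C)[C:6](=O)[C:2](C)=C[CH:4]=[CH:5]1`, what barrier and what reaction energy does each level of theory give on one set of structures?

The bonds change in a ring of four atoms at the saddle point: C2, C4, C5 and C6. The reactant as drawn holds two three-membered rings. One consists of C4, C2, which carries a methyl group, and a third carbon that is double-bonded to C2. The other consists of C5, the carbonyl carbon C6, and a carbon with two methyl groups. C6-C2 forms as a new bond, C5-C6 breaks, C4-C2 breaks, and C5-C4 rises to a double bond. Both three-membered rings open, and a six-membered ring closes that holds the ketone and two carbon-carbon double bonds.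

The saddle point and the minima on both sides were optimised at B3LYP-D3(BJ)/def2-SVP, and every other level here is a single point on those structures. How high is the barrier, and what reaction energy separates the two minima? Energies are given in electronic energy at B3LYP-D3(BJ)/def2-SVP in the gas phase, unless something else is named, and a barrier is counted from the minimum at the reactant end of the path. The calculation gives a barrier of 40.3 kcal/mol in electronic energy above the minimum at the reactant end of the path at B3LYP-D3(BJ)/def2-SVP in the gas phase. The rearrangement has a reaction energy of -81.8 kcal/mol in electronic energy between the minima at the two ends of the path at B3LYP-D3(BJ)/def2-SVP in the gas phase.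

What remains once the dispersion term is taken off and the basis set is kept? This single point yields a barrier of 42.3 kcal/mol in electronic energy above the minimum at the reactant end of the path at B3LYP/def2-SVP//B3LYP-D3(BJ)/def2-SVP in the gas phase. Beside it stands a reaction energy of -78.8 kcal/mol in electronic energy between the minima at the two ends of the path at B3LYP/def2-SVP//B3LYP-D3(BJ)/def2-SVP in the gas phase. At B3LYP-D3(BJ)/def2-SVP, in electronic energy, the D3(BJ) dispersion term lowers the barrier, counted from the minimum at the reactant end of the path, by 2.0 kcal/mol.

What do the two single points on the second basis set give? The first of them, M06-2X/def2-TZVP, has a barrier of 43.9 kcal/mol in electronic energy above the minimum at the reactant end of the path at M06-2X/def2-TZVP//B3LYP-D3(BJ)/def2-SVP in the gas phase. It comes with a reaction energy of -75.0 kcal/mol in electronic energy between the minima at the two ends of the path at M06-2X/def2-TZVP//B3LYP-D3(BJ)/def2-SVP in the gas phase. In electronic energy in the gas phase, the change from B3LYP-D3(BJ)/def2-SVP to M06-2X/def2-TZVP//B3LYP-D3(BJ)/def2-SVP raises the barrier, counted from the minimum at the reactant end of the path, by 3.6 kcal/mol. The second, ωB97M-V/def2-TZVP, has a barrier of 42.1 kcal/mol in electronic energy above the minimum at the reactant end of the path at ωB97M-V/def2-TZVP//B3LYP-D3(BJ)/def2-SVP in the gas phase. With it comes a reaction energy of -78.5 kcal/mol in electronic energy between the minima at the two ends of the path at ωB97M-V/def2-TZVP//B3LYP-D3(BJ)/def2-SVP in the gas phase. In electronic energy in the gas phase, the change from B3LYP-D3(BJ)/def2-SVP to ωB97M-V/def2-TZVP//B3LYP-D3(BJ)/def2-SVP raises the barrier, counted from the minimum at the reactant end of the path, by 1.9 kcal/mol.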